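How high is the barrier of this step, given that several different numbers can all be quoted for it?

Look first at what sits on the reacting atoms in `C/[N+:2]([O-:8])=[CH:9]/c1ccccc1F.FC(F)[C:6]#[CH:3]>>C[N:2]1[O:8][CH:3]=[C:6](C(F)F)[C@H:9]1c1ccccc1F`. C9 carries a hydrogen and an ortho-fluorophenyl ring and is double-bonded to N2. N2 bears a methyl group and a positive formal charge, and its neighbour O8 bears the negative one. On the alkyne, C6 carries the difluoromethyl group and C3 a hydrogen. The new bonds are C9-C6 and O8-C3, so a five-membered ring closes through N2 and O8. C9-N2 drops to a single bond, and the triple bond C6-C3 is left as a double bond.

The step drawn here, read from left to right, is a 1,3-dipolar cycloaddition of a nitrone to an alkyne.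

The forecaster reasoned that the difluoromethyl group would lower the alkyne's empty orbital. That should improve the overlap with the nitrone's filled orbital and bring the barrier down. The forecaster expected the aryl ring to cost some conjugation as C9 pyramidalizes. For the energy of the whole step, the forecaster reasoned that two new single bonds and a retained carbon-carbon double bond would outweigh the lost triple bond and nitrone pi system. It expected a strongly downhill step.

Now for the first number: unless something else is named, barriers are counted from the separated molecules and given in electronic energy, in the gas phase, at ωB97M-V/def2-TZVP//B3LYP-D3(BJ)/def2-SVP. The calculation yields a barrier that comes to 10.7 kcal/mol above the separated molecules, in electronic energy at ωB97M-V/def2-TZVP//B3LYP-D3(BJ)/def2-SVP in the gas phase. The blind forecast of 13.0 kcal/mol for the barrier in electronic energy above the separated molecules at ωB97M-V/def2-TZVP//B3LYP-D3(BJ)/def2-SVP in the gas phase turned out 2.3 kcal/mol too high.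

Next, take the kinds of energy in turn. Zero-point vibrations bring a barrier that comes to 11.5 kcal/mol above the separated molecules, in electronic energy with zero-point energy at ωB97M-V/def2-TZVP//B3LYP-D3(BJ)/def2-SVP in the gas phase. Enthalpy gives a barrier that comes to 11.1 kcal/mol above the separated molecules, in enthalpy at ωB97M-V/def2-TZVP//B3LYP-D3(BJ)/def2-SVP in the gas phase. With entropy included, the count arrives at a barrier that comes to 24.1 kcal/mol above the separated molecules, in free energy (harmonic, 1 atm) at ωB97M-V/def2-TZVP//B3LYP-D3(BJ)/def2-SVP in the gas phase.

The treatment of low modes after Grimme gives each vibration an entropy between that of a harmonic oscillator and that of a free rotor, closer to the rotor the softer the vibration, while zero-point energy and enthalpy stay harmonic. That treatment yields a barrier that comes to 25.3 kcal/mol above the separated molecules, in free energy (low modes after Grimme, 1 atm) at ωB97M-V/def2-TZVP//B3LYP-D3(BJ)/def2-SVP in the gas phase. The other standard state then gives a barrier that comes to 23.4 kcal/mol above the separated molecules, in free energy (low modes after Grimme, 1 M) at ωB97M-V/def2-TZVP//B3LYP-D3(BJ)/def2-SVP in the gas phase.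

A barrier also needs a zero. Up to here the count began at the separated molecules, and the alternative is the complex of the two partners. From that complex the calculation reports a barrier that comes to 17.5 kcal/mol above the complex of the two partners, in electronic energy at ωB97M-V/def2-TZVP//B3LYP-D3(BJ)/def2-SVP in the gas phase.

Finally, consider where the step leads. The path has a -45.7 kcal/mol reaction energy between the minima at the two ends of the path, in electronic energy at ωB97M-V/def2-TZVP//B3LYP-D3(BJ)/def2-SVP in the gas phase. The geometry method alone returns a -40.4 kcal/mol reaction energy between the minima at the two ends of the path, in electronic energy at B3LYP-D3(BJ)/def2-SVP in the gas phase. The separated species show a -51.3 kcal/mol reaction energy between the separate, relaxed molecules of the two sides, in electronic energy at ωB97M-V/def2-TZVP//B3LYP-D3(BJ)/def2-SVP in the gas phase. The blind forecast of -45.0 kcal/mol for the reaction energy in electronic energy between the separate, relaxed molecules of the two sides at ωB97M-V/def2-TZVP//B3LYP-D3(BJ)/def2-SVP in the gas phase turned out 6.3 kcal/mol too high.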